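Start with what hangs on the reacting atoms in `C=C(C)[N+:1](C)([C-:8](C)C)[CH3:3]>>C=C(C)[N:1](C)[C:8](C)(C)[CH3:3]`. N1 carries a formal plus charge and four carbon groups: the methyl group C3, a second methyl, an alkene group joined through its inner carbon, and C8. C8 sits directly on N1, bears the formal minus charge and has two methyl groups of its own. Comparing the two sides, C3 has to move from N1 to C8: C8-C3 forms and C3-N1 breaks in the same step. The product carries no formal charges.

The forecaster reasoned that the carbanion at C8, which has no stabilizing group, would make the reactant very high in energy and eager to lose its charge separation. It expected this to hold the barrier down for a step that breaks a carbon-nitrogen bond. The forecaster argued that the alkene group on N1 should help, because lone-pair character gained on nitrogen could spread toward it. The two methyl groups on C8 were thought to stabilize any radical or leftover anionic character there; that holds for a radical but is mistaken for a carbanion, which alkyl groups usually destabilize. The forecaster expected bond breaking to lead bond making, because the carbon-nitrogen bond should be the weaker one and the positive nitrogen should readily release the methyl. It concluded that C8-C3 would be the longer distance at the transition state and that C3-N1 would be further along in bond order.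

Two reference lengths frame the question: C3-N1 at 1.49 Å at the reactant end of the path and C8-C3 at 1.54 Å at the product end of the path. The calculated geometry shows 2.11 Å for C8-C3 and 1.83 Å for C3-N1 at the transition state. For the forming bond, the forecast of 2.25 Å for C8-C3 is 0.14 Å longer than the calculated value and counts as a hit. The forecast of 2.05 Å for C3-N1 is 0.22 Å longer than the calculated value.

How far has each bond changed? Bond orders are Wiberg bond orders in the IAO basis and charges are IAO charges, at B3LYP-D3(BJ)/def2-SVP. The calculation places a C8-C3 bond order of 0.41 at the transition state beside a C3-N1 bond order of 0.53. C8-C3 has covered 41% of the way to its product bond order, and C3-N1 has covered 46% of the way to its product bond order. The two forming and breaking bonds have made 43% of their change in bond order on average, and the transition state is central. Along the path the bonds change in one stage. On the sequence of the two bonds, the blind forecast that C3-N1 would be further along than C8-C3 at the transition state stays open: the calculation does not settle it.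

What does the step cost? Barriers are counted from the minimum at the reactant end of the path; unless something else is named they are given in electronic energy, in the gas phase, at ωB97M-V/def2-TZVP//B3LYP-D3(BJ)/def2-SVP. The calculation arrives at a barrier in electronic energy above the minimum at the reactant end of the path at ωB97M-V/def2-TZVP//B3LYP-D3(BJ)/def2-SVP in the gas phase that comes to 44.3 kcal/mol. The blind forecast of 22.0 kcal/mol for the barrier in electronic energy above the minimum at the reactant end of the path at ωB97M-V/def2-TZVP//B3LYP-D3(BJ)/def2-SVP in the gas phase lies 22.3 kcal/mol under the calculated value. The step closes with a reaction energy of -70.5 kcal/mol in electronic energy between the minima at the two ends of the path at ωB97M-V/def2-TZVP//B3LYP-D3(BJ)/def2-SVP in the gas phase.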